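`CC(=O)/[CH:6]=[N+:7](/C)[O-:8].FC(F)(F)[N:4]=[CH2:5]`

Both reactions use the same dipole, `CC(=O)/[CH:6]=[N+:7](/C)[O-:8]`, with an acetyl group on C6, a methyl group on N7, a formal positive charge on N7 and a formal negative charge on O8. In both it meets an imine with a methylene end, C5, and the drawing is the same apart from one group: `CC(=O)/[CH:6]=[N+:7](/C)[O-:8].FC(F)(F)[N:4]=[CH2:5]>>CC(=O)[C@H:6]1[N:7](C)[O:8][CH2:5][N:4]1C(F)(F)F`. Two bonds form, C6-N4 and O8-C5, and they close a ring of five atoms holding C6, N7, O8, C5 and N4. C6-N7 drops to a single bond, and so does N4-C5.

The one thing I change is the group on N4. The partner `FC(F)(F)[N:4]=[CH2:5]` carries a trifluoromethyl group there, and `C1CC1[N:4]=[CH2:5]` carries a cyclopropyl group. N4 gains a bond in this step, so the change sits right on a reacting atom, not next to one.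

Three things are open. How high is the barrier in each member? What happens at C6-N4, the bond made at the altered nitrogen? And what happens at O8-C5, on the other side of the new ring?

The setting, unless another is named: electronic energy, ωB97M-V/def2-TZVP//B3LYP-D3(BJ)/def2-SVP, the gas phase, with a barrier measured from the separated molecules. The members are compared by their exo transition states, and the endo ones are left out. Put the two partners side by side and from the trifluoromethyl member to the cyclopropyl member the barrier in electronic energy above the separated molecules at ωB97M-V/def2-TZVP//B3LYP-D3(BJ)/def2-SVP in the gas phase goes up by 7.4 kcal/mol, from 10.9 kcal/mol to 18.3 kcal/mol.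

Now the two transition states. The group stands on N4. The bond to look at next is C6-N4. C6-N4 at the transition state of the cyclopropyl member, 2.06 Å, is shorter than that bond at the transition state of the trifluoromethyl member, 2.24 Å. A distance is one view of a forming bond, and bond order is the other: bond orders are Wiberg bond orders in the IAO basis, at B3LYP-D3(BJ)/def2-SVP. On that measure, the share of its change in bond order that C6-N4 has made at the transition state of the trifluoromethyl member, 30%, is smaller than that at the transition state of the cyclopropyl member, 43%.

Then the other side of the ring. How does O8-C5 look in the same two structures? O8-C5 at the transition state of the cyclopropyl member, 1.90 Å, is longer than that bond at the transition state of the trifluoromethyl member, 1.79 Å. In bond order, the share of its change in bond order that O8-C5 has made at the transition state of the trifluoromethyl member, 55%, and that at the transition state of the cyclopropyl member, 51%, are about the same. As for the place of these structures on the path, the transition state is central in both members.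

Where does the step end? The products are the ring compounds `CC(=O)[C@H]1N(C)OCN1C(F)(F)F` and `CC(=O)[C@@H]1N(C)OCN1C1CC1`, and the reaction energy in electronic energy between the separate, relaxed molecules of the two sides at ωB97M-V/def2-TZVP//B3LYP-D3(BJ)/def2-SVP in the gas phase for the cyclopropyl member, -24.6 kcal/mol, is higher than that for the trifluoromethyl member, -27.9 kcal/mol.

A second pair of barriers comes from the method of the geometries themselves: the barrier in electronic energy above the separated molecules at B3LYP-D3(BJ)/def2-SVP in the gas phase for the trifluoromethyl member, 8.3 kcal/mol, is lower than that for the cyclopropyl member, 16.4 kcal/mol.

And the C6-N4 distance at the transition state, beside the barrier?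

In this pair the lower barrier in electronic energy above the separated molecules at ωB97M-V/def2-TZVP//B3LYP-D3(BJ)/def2-SVP in the gas phase goes with the longer C6-N4 distance at the transition state.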